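In `O[CH:9]=[CH2:8].C[CH:4](C)[CH2:1]N>>C[C:4](C)=[CH:1]N.O[CH2:9][CH3:8]`, a hydroxyl group sits on C9, and C8 is the methylene end of the carbon-carbon double bond of the enol. In the amine, C4 carries two methyl groups and H4, and its neighbour C1 carries the amino group, H1 and one further hydrogen. Between the two sides of the arrow, H4 passes from C4 to C9, and H1 passes from C1 to C8. Two bonds form, C9-H4 and C8-H1, and two break, H4-C4 and H1-C1. C4-C1 rises to a double bond, and C9-C8 drops to a single bond. The hydroxyl group stays on C9, the amino group stays on C1, and both methyl groups stay on C4. The enol side ends as ethanol, and the amine side ends with the amino group on a carbon-carbon double bond.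

At the saddle point of this step, the reacting atoms form a ring of six atoms: C9, H4, C4, C1, H1 and C8. The saddle point and the minima on both sides were optimised at B3LYP-D3(BJ)/def2-SVP, and each further level is a single point on those geometries. How high is the barrier to this double transfer of hydrogen? What reaction energy belongs to it? How far do these numbers differ from level to level?

Barriers are counted from the separated molecules; unless something else is named they are given in electronic energy, in the gas phase, at B3LYP-D3(BJ)/def2-SVP. The calculation gives a barrier in electronic energy above the separated molecules at B3LYP-D3(BJ)/def2-SVP in the gas phase that comes to 47.8 kcal/mol. For the two sides of the arrow, the energy balance is a reaction energy of -3.2 kcal/mol in electronic energy between the separate, relaxed molecules of the two sides at B3LYP-D3(BJ)/def2-SVP in the gas phase.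

On those geometries, the next level yields a barrier in electronic energy above the separated molecules at B3LYP/def2-SVP//B3LYP-D3(BJ)/def2-SVP in the gas phase that comes to 54.0 kcal/mol. The energy balance of the step comes out as a reaction energy of -3.9 kcal/mol in electronic energy between the separate, relaxed molecules of the two sides at B3LYP/def2-SVP//B3LYP-D3(BJ)/def2-SVP in the gas phase. Set against B3LYP-D3(BJ)/def2-SVP, B3LYP/def2-SVP//B3LYP-D3(BJ)/def2-SVP raises the barrier, counted from the separated molecules, by 6.2 kcal/mol, both in electronic energy in the gas phase.

On the same geometries, the remaining level yields a barrier in electronic energy above the separated molecules at M06-2X/def2-TZVP//B3LYP-D3(BJ)/def2-SVP in the gas phase that comes to 56.3 kcal/mol. For the two sides of the arrow, it yields a reaction energy of -2.9 kcal/mol in electronic energy between the separate, relaxed molecules of the two sides at M06-2X/def2-TZVP//B3LYP-D3(BJ)/def2-SVP in the gas phase. Set against B3LYP-D3(BJ)/def2-SVP, M06-2X/def2-TZVP//B3LYP-D3(BJ)/def2-SVP raises the barrier, counted from the separated molecules, by 8.6 kcal/mol, both in electronic energy in the gas phase.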